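Student: How high is the barrier when these two nitriles close a ring, and what does the transition state look like?

Tutor: Let us begin the way a forecaster did who had only the drawn structures. The forecaster pictured a four-carbon chain closing onto a triple bond in a single event. It reasoned that no intermediate would come between the two sides.

Here is what can be read off the drawings. The starting materials are `N#C/[CH:8]=[CH:5]\[CH:4]=[CH2:9]` and `N#C[C:1]#[CH:7]`, and the ring compound is `N#C[C@H:8]1[CH:5]=[CH:4][CH2:9][CH:7]=[C:1]1C#N`. Partner A is `[CH2:9]=[CH:4]/[CH:5]=[CH:8]\C#N`, which bears C4, C5, C8 and C9, and partner B is `[CH:7]#[C:1]C#N`, which bears C1 and C7. The ends of the four-carbon chain are C8 and C9. C8 bears a cyano group, and C9 is a methylene end. In the other molecule C1 bears the cyano group, and C7 bears a hydrogen. Two bonds form, C9-C7 and C8-C1, and a six-membered ring results. Inside the chain, C4-C5 rises to a double bond. C9-C4 drops to a single bond, and C5-C8 drops to a single bond as well. The triple bond C7-C1 is drawn as a double bond in the ring compound.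

Now the forecaster's reasoning toward the height of the climb. The forecaster argued that both molecules would be short of electrons, each having a cyano group. It reasoned that such a pairing should weaken the give and take between them at the saddle point. It also expected the chain to pay a price for curling up with its cyano group turned inward toward the methylene end. The barrier should therefore lie above that of the parent pair without substituents, the forecaster concluded.

On the two new bonds, the forecaster expected unequal lengths. It reasoned that C8-C1 would join the two carbons that each carry a cyano group. It thought that both of these ends would be poor in electrons and short of room. The forecaster mistook C9 for the giving end of the chain, though the cyano group on C8 makes C9 the electrophilic end, and so thought that C9-C7 would join a giving end to the carbon most ready to receive. The forecaster concluded that C9-C7 should advance while C8-C1 would stay long.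

On the place of the saddle point along the path, the forecaster judged that a ring partly closed should count as neither early nor late. Its commitment was that the structure would be central.

Then the calculation, beginning with geometry. The optimised saddle point has a C9-C7 distance of 2.05 Å at the transition state. The forecast of 2.12 Å for C9-C7 is 0.07 Å longer than the calculated value and counts as a hit. Across the six-atom ring of reacting atoms the other contact shows a C8-C1 distance of 2.63 Å. For this second distance, the forecast of 2.45 Å for C8-C1 is 0.18 Å shorter than the calculated value. The motion across the saddle point belongs to a single imaginary frequency of 466i cm-1, and within it C9-C7 makes up 74% of the stretching of the two forming bonds in the imaginary mode.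

Energies need a convention. Throughout, energies are given in electronic energy at B3LYP-D3(BJ)/def2-SVP in the gas phase, unless something else is named, and a barrier is counted from the separated molecules. The climb can be taken apart into what each molecule spends on bending and what the bent pair gets back: the 17.4 kcal/mol of electronic energy to distort partner A, the 11.9 kcal/mol of electronic energy to distort partner B and the electronic interaction energy of -12.0 kcal/mol between them add up to the barrier of 17.3 kcal/mol in electronic energy above the separated molecules at B3LYP-D3(BJ)/def2-SVP in the gas phase. As to the height, the blind forecast of 23.0 kcal/mol for the barrier in electronic energy above the separated molecules at B3LYP-D3(BJ)/def2-SVP in the gas phase lies 5.7 kcal/mol over the calculated value.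

How far have the bonds come at that point? A word on terms: by bond order is meant the Wiberg bond order in the IAO basis, by charge the IAO charge. At the saddle point C9-C7 has covered 41% of the way to its product bond order at the transition state, while C8-C1 has covered 18% of the way to its product bond order. Over the pair, on average the two forming bonds stand at 30% of their change in bond order. Concerning the place on the path, the blind forecast that the transition state would be central does not hold: the transition state is early.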